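Read from the drawn structures, `C[N-:1][N+:3]#[C:8]C(C)=O` carries an acetyl group on C8 and a methyl group on N1, with N3 between them bearing the formal positive charge and N1 the negative one. Its partner `N#C[C:5]#[C:4]C#N` is an alkyne whose two carbons, C4 and C5, each hold a cyano group, so its two ends are alike. The bonds C8-C5 and N1-C4 form, and a five-membered ring results, `CC(=O)c1nn(C)c(C#N)c1C#N`, with the acetyl group next to one cyano group and the methyl-bearing nitrogen next to the other.

How high is the saddle point of this step, and how does the answer depend on the kind of energy in which it is quoted? A convention comes before any value: energies are given in electronic energy at ωB97M-V/def2-TZVP//B3LYP-D3(BJ)/def2-SVP in the gas phase, unless something else is named, and a barrier is counted from the separated molecules. On that footing the calculation finds a barrier of 1.6 kcal/mol in electronic energy above the separated molecules at ωB97M-V/def2-TZVP//B3LYP-D3(BJ)/def2-SVP in the gas phase.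

What does the vibrational ground state contribute? Here going from electronic energy to electronic energy with zero-point energy at B3LYP-D3(BJ)/def2-SVP in the gas phase moves the barrier, counted from the separated molecules, by 0.8 kcal/mol, which counts as about the same. The thermal terms come next, and going from electronic energy to enthalpy at B3LYP-D3(BJ)/def2-SVP in the gas phase moves the barrier, counted from the separated molecules, by 0.2 kcal/mol, which counts as about the same.

The step to free energy is of another size: going from electronic energy to free energy (harmonic, 1 atm) at B3LYP-D3(BJ)/def2-SVP in the gas phase raises the barrier, counted from the separated molecules, by 12.7 kcal/mol. The saddle point then stands at a barrier of 14.3 kcal/mol in free energy (harmonic, 1 atm) above the separated molecules at ωB97M-V/def2-TZVP//B3LYP-D3(BJ)/def2-SVP in the gas phase.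

Soft vibrations are a point of care in any harmonic entropy. In the treatment after Grimme, the entropy of each vibration is interpolated between that of a harmonic oscillator and that of a free rotor, approaching the rotor as the vibration softens, while zero-point energy and enthalpy remain harmonic. With this treatment the computed value is a barrier of 14.3 kcal/mol in free energy (low modes after Grimme, 1 atm) above the separated molecules at ωB97M-V/def2-TZVP//B3LYP-D3(BJ)/def2-SVP in the gas phase.

What remains is the standard state. For the harmonic free energy, going from electronic energy to free energy (harmonic, 1 M) at B3LYP-D3(BJ)/def2-SVP in the gas phase raises the barrier, counted from the separated molecules, by 10.8 kcal/mol. Quoted in that way, the same saddle point has a barrier of 12.4 kcal/mol in free energy (harmonic, 1 M) above the separated molecules at ωB97M-V/def2-TZVP//B3LYP-D3(BJ)/def2-SVP in the gas phase.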